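Question: how does the transfer of two hydrogen atoms from `C=CC(N)O` to `C=O` run, where on its path does the transition state lie, and how high is the barrier?

Start with the structures as drawn. In `C=C[CH:4](N)[OH:8]` the carbon C4 carries four different things: a vinyl group, an amino group, the hydrogen H4 and the hydroxyl oxygen O8, which in turn carries H8. The other molecule, `[O:1]=[CH2:7]`, is a bare carbonyl group, O1 doubly bonded to the methylene carbon C7. The products are `[CH3:7][OH:1]` and `C=C[C:4](N)=[O:8]`. Reading the labels across the arrow, O1-H4 forms and C7-H8 forms, while H4-C4 breaks and H8-O8 breaks. C4-O8 rises to a double bond and C7-O1 drops to a single bond. The carbon-bound hydrogen thus ends on oxygen, and the oxygen-bound hydrogen ends on carbon. The six reacting atoms C4, H4, O1, C7, H8 and O8 close a ring at the transition state.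

What would one expect from this alone? The forecaster reasoned that this pairing of hydrogens and destinations could not lean on the natural polarity of the carbonyl group, so the barrier should be large. It thought that the amino group and O8 would both support C4 as H4 leaves, so that H4-C4 should be the easier bond to give up. Delivery of H8 to C7 was expected to be costly and to come only once O1 had taken up H4. The forecaster concluded that H4-C4 would change before H8-O8, and that the path would cross one saddle yet run in two stages. The transition state was expected to be central, since the forecaster judged that the large barrier would offset the energy released.

Now follow the path from the reactant end. Two conventions are needed: unless something else is named, an energy here is an electronic energy at B3LYP-D3(BJ)/def2-SVP in the gas phase, and a barrier is counted from the complex of the two partners, and by bond order is meant the Wiberg bond order in the IAO basis.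

Look at the four bonds to hydrogen near the start of the stretch: at 3% of the stretch of the path in which the bonds change the electronic energy at B3LYP-D3(BJ)/def2-SVP in the gas phase is 15.7 kcal/mol above the complex of the two partners, with C7-H8 at 2.15 Å (bond order 0.02), O1-H4 at 1.63 Å (0.09), H8-O8 at 0.98 Å (0.84), H4-C4 at 1.10 Å (0.81).

The place to look next is the top of the profile, again at the two hydrogens and their four partners. There, at 56% of that stretch the energy is 39.6 kcal/mol, with C7-H8 at 1.56 Å (bond order 0.25), O1-H4 at 1.17 Å (0.51), H8-O8 at 1.08 Å (0.63), H4-C4 at 1.40 Å (0.36).

Where does the transition state lie? The blind forecast that the transition state would be central holds: judged by how far the bond changes have come, the transition state is central.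

Do the bonds change one after the other? On the sequence of the two breaking bonds, the forecast that H4-C4 would change before H8-O8 along the path has the numbers leaning in its favour: they put H4-C4 ahead, though not by enough on every measure for a firm call. As to the shape of the path, the forecast that the path would run in two stages does not hold: the path runs in one stage.

How high is the barrier? The path's own level yields a barrier in electronic energy above the complex of the two partners at B3LYP-D3(BJ)/def2-SVP in the gas phase that comes to 39.6 kcal/mol. A single-point energy on the same geometries gives a barrier in electronic energy above the complex of the two partners at ωB97M-V/def2-TZVP//B3LYP-D3(BJ)/def2-SVP in the gas phase that comes to 52.1 kcal/mol. Set against the first of these, the blind forecast of 42.0 kcal/mol for the barrier in electronic energy above the complex of the two partners at B3LYP-D3(BJ)/def2-SVP in the gas phase was 2.4 kcal/mol too high.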